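I begin at the reactant end, with every bond as drawn. The step is `C[C:3]#[N+:1][N-:4]c1ccccc1.OC[C:2]#[CH:7]>>C[c:3]1[n:1][n:4](-c2ccccc2)[c:2](CO)[cH:7]1`. The step drawn here, read from left to right, is a 1,3-dipolar cycloaddition of a nitrile imine to an alkyne.

The left partner is `C[C:3]#[N+:1][N-:4]c1ccccc1`. I read it atom by atom. C3 carries a methyl group and a triple bond to N1. N1 bears the formal plus charge. N4 bears the formal minus charge and the phenyl ring. The other partner is `OC[C:2]#[CH:7]`. C2 and C7 share the triple bond. C2 carries the hydroxymethyl group, and C7 is the terminal carbon with one hydrogen.

Now the right side: `C[c:3]1[n:1][n:4](-c2ccccc2)[c:2](CO)[cH:7]1`. The product has a new five-membered ring. Going round it I meet C3, N1, N4, C2 and C7, and back to C3. So two bonds form: C3-C7 and N4-C2. I check the ends. C3 with its methyl group meets the terminal carbon C7. N4 with its phenyl ring meets C2 with its hydroxymethyl group. The phenyl ring and the hydroxymethyl group therefore stand on neighbouring ring atoms. The triple bonds C3-N1 and C7-C2 both lie inside that ring now. That settles the drawing. What is open is the path itself.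

I fix my terms. Unless something else is named, barriers are counted from the complex of the two partners and given in electronic energy, in the gas phase, at B3LYP-D3(BJ)/def2-SVP. Also, the bond orders are of Wiberg's kind, in the IAO basis and the charges are IAO charges.

Where does the transition state lie? The transition state lies at 15% of the stretch of the path in which the bonds change. I look there at C3 and C7, and at N4 and C2. Once 15% of the stretch of the path in which the bonds change lies behind, the electronic energy at B3LYP-D3(BJ)/def2-SVP in the gas phase has come to 9.0 kcal/mol above the complex of the two partners; C3-C7 measures 2.21 Å (bond order 0.26), N4-C2 measures 2.68 Å (0.13). How far have the bond changes come at that point? Judged by how far the bond changes have come at the transition state, 15% on average (under 40% early, over 60% late), the transition state is early; the per cent of the stretch says where it lies on the way, which is another measure. How high is the climb? In the calculation it is a barrier that comes to 9.0 kcal/mol in electronic energy above the complex of the two partners at B3LYP-D3(BJ)/def2-SVP in the gas phase. Beside it stands a barrier that comes to 11.8 kcal/mol in electronic energy above the complex of the two partners at ωB97M-V/def2-TZVP//B3LYP-D3(BJ)/def2-SVP in the gas phase.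

Along the path the bonds change in one stage. Do C3-C7 and N4-C2 change together or one after the other? Along the path N4-C2 lags behind C3-C7. I place each of them on the path. C3-C7 is half changed at 32% of the stretch of the path in which the bonds change, and N4-C2 is half changed at 60% of that stretch.

Now I return to C3-C7 and N4-C2. Once 99% of the stretch of the path in which the bonds change lies behind, the electronic energy at B3LYP-D3(BJ)/def2-SVP in the gas phase has come to 81.7 kcal/mol below the complex of the two partners; C3-C7 measures 1.43 Å (bond order 1.25), N4-C2 measures 1.43 Å (1.14). At 99% of that stretch the path is not yet at its end: the energy there lies 14.3 kcal/mol above the minimum at the product end of the path. The calculation gives a reaction energy that comes to -96.0 kcal/mol in electronic energy between the minima at the two ends of the path at B3LYP-D3(BJ)/def2-SVP in the gas phase.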